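Student: How much does the barrier of this step depend on the calculation behind it, and what do I allow for on a next step of its kind?

Tutor: Begin with what sits on and next to the reacting atoms, in the step as drawn: `c1coc([N+:2]([CH-:5][CH:6]=[CH2:7])=[CH2:4])c1>>c1coc([N:2]2[CH:5]=[CH:6][CH2:7][CH2:4]2)c1`. As drawn, from left to right, this step is a 1,5-electrocyclisation of a C-vinyl azomethine ylide. Take the reactant atom by atom. N2 carries three groups and the formal plus charge. One group is a furan ring, attached through the furan carbon next to the ring oxygen, and none of the furan's bonds changes between the two sides as drawn. The second is C4, a methylene end with two hydrogens, joined to N2 by a double bond. The third is C5, which bears one hydrogen and the formal minus charge. C5 also carries the vinyl group named in the class: C6, with one hydrogen, is double-bonded to C7, a second methylene end with two hydrogens. Read along the chain, the atoms run C4, N2, C5, C6, C7, a row of five with a methylene at each end and no substituent on either end.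

Four bonds change. C4-C7 forms, joining the two methylene ends. C5-C6 rises to a double bond. N2-C4 drops to a single bond, and C6-C7 drops to a single bond. The product is neutral and has a new five-membered ring, in which the one double bond lies between C5 and C6, and C4 and C7 are ring methylene groups bonded to each other.

On geometries from B3LYP-D3(BJ)/def2-SVP throughout: electronic energies in the gas phase, with barriers from the reactant at its lowest located minimum. +0.4 kcal/mol: by so much this step's barrier moves from B3LYP-D3(BJ)/def2-SVP, 7.3 kcal/mol, to B3LYP-D3(BJ)/def2-TZVP, 7.7 kcal/mol. Over 93 steps of the class, computed alike, that change has a median of +0.5 kcal/mol; its middle eight tenths run from +0.3 kcal/mol to +1.0 kcal/mol: this step lies inside that span. The class's median move, +0.5 kcal/mol, is small: what counts on a next step of this class computed alike is the allowance: the barrier at B3LYP-D3(BJ)/def2-SVP with the median added came within 0.5 kcal/mol of the barrier at B3LYP-D3(BJ)/def2-TZVP in eight of ten or more of these steps. For this step too the sum came within the allowance: 7.8 kcal/mol, 0.1 kcal/mol from its barrier at B3LYP-D3(BJ)/def2-TZVP; without the median added the miss is 0.4 kcal/mol; this step is one of the 93 steps counted.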